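Start at the reactant end of the path, where every bond is still as drawn on the left. The step: `CN(C)C(=O)[C@H:8]([O:6][C:7](C)=[O:2])[CH3:9]>>C[C:7]([OH:2])=[O:6].CN(C)C(=O)[CH:8]=[CH2:9]`. As drawn, from left to right, this step is an ester pyrolysis (syn elimination of an acid from a carboxylic or carbonic ester).

Going through the left side atom by atom, for later me. The one reactant is the acetate ester of the dimethylamide of lactic acid. In the ester part, C7 carries a methyl group, is doubly bonded to O2 and singly bonded to O6. O6 is bonded to C8, the stereocentre as drawn. C8 bears four different things: O6, one hydrogen, the methyl carbon C9, and the carbonyl carbon of the dimethylamide group. C9 carries three hydrogens, and H9 is one of them.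

The right side has two molecules. One is acetic acid: C7 still has its methyl group, O2 now carries the former H9, and O6 is the carbonyl oxygen. The other is the dimethylamide of acrylic acid, with a double bond between C8 and C9. C9 is now a methylene end, and C8 keeps its hydrogen and the dimethylamide group. C8 is no longer a stereocentre.

Now the bookkeeping. One bond forms: H9-O2, a new bond. Two bonds break: H9-C9 and C8-O6. Three others change order: C9-C8 rises to a double bond, O6-C7 rises to a double bond, and C7-O2 drops to a single bond. Worth keeping straight: the two oxygens swap jobs. O2 is the carbonyl oxygen on the left and the hydroxyl oxygen on the right, while O6 is the bridging oxygen on the left and the carbonyl oxygen on the right.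

What sits on the reacting atoms, as drawn: a methyl group on C7, only hydrogens on C9, and on C8 the dimethylamide group, whose carbonyl carbon is bonded straight to C8 and whose nitrogen bears two methyl groups. That group appears unchanged on both sides. At the saddle point the amide carbonyl group is s-cis to the forming C8-C9 double bond, and the reacting atoms form a ring of six atoms: H9, O2, C7, O6, C8 and C9.

How far along the path does the saddle point of this step lie?

Energies are electronic, at B3LYP-D3(BJ)/def2-SVP in the gas phase, counted from the minimum at the reactant end of the path; how far a bond has come means the share made of its change in Wiberg bond order between the path's two ends. 44.2 kcal/mol up to the saddle point, +8.9 kcal/mol from end to end of the path. The saddle point has H9-O2 at 1.34 Å (bond order 0.34), H9-C9 at 1.29 Å (bond order 0.49) and C8-O6 at 2.03 Å (bond order 0.34). At the saddle point the three forming and breaking bonds have come 51% of their way on the mean; its class, 54 steps computed alike, has a median of 53%, with eight of ten from 50% to 55%: this step lies at the lower edge of that span. Cut in two at their median reaction energy, +9.6 kcal/mol, these steps part so: the less uphill half has its saddle points at a median of 52%, the other half at 54%: in this class the two halves do not part clearly; this step is of the less uphill half. Three classes computed alike, in the order of their median reaction energies, each with that median and with the median of how far the bonds have come at its saddle points: 149 steps of the kind a 1,3-dipolar cycloaddition of a nitrile imine to an alkyne: -107.9 kcal/mol, 15%; 66 steps of the kind a transfer of two hydrogens from formic acid to a carbonyl group, drawn as one step: -17.7 kcal/mol, 42%; this step's own class, 54 steps: +9.6 kcal/mol, 53%.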